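`C#[C:5][CH:4](C[C:7](C)=[O:9])[OH:3]`

Start with the ring of atoms in which the bonds change. At the saddle point the reacting atoms form a ring of six: C5, C4, O3, H3, O9 and C7. Now look at the reactant, `C#[C:5][CH:4](C[C:7](C)=[O:9])[OH:3]`. What sits where? C4 carries the ethynyl carbon C5 and the hydroxyl group made of O3 and H3. One methylene group further along stands the ketone carbon C7 with its oxygen O9 and a methyl group.

What has to happen to reach `C#[C:5][C:7](C)(C[CH:4]=[O:3])[OH:9]`? The alkynyl group changes its carbon: C4-C5 breaks and C7-C5 forms. The hydrogen changes its oxygen: O3-H3 breaks and O9-H3 forms. On the drawn structures C4-O3 rises to a double bond, so C4 ends as an aldehyde carbon. C7-O9 drops to a single bond, and C7 ends as a tertiary alcohol carbon. Two bonds break, two bonds form, all within the one step.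

Before you meet any energy, you need the convention, and it is this: unless something else is named, an energy here is an electronic energy at B3LYP-D3(BJ)/def2-SVP in the gas phase, and a barrier is counted from the minimum at the reactant end of the path. The saddle point and the minima on both sides were optimised there, and every other level is a single point on those structures.

How high is the climb, and what does the number become when the level changes? Going through the levels by name, the barrier in electronic energy above the minimum at the reactant end of the path in the gas phase, always with the saddle point and the minima on both sides as optimised at B3LYP-D3(BJ)/def2-SVP, comes to 57.8 kcal/mol at B3LYP-D3(BJ)/def2-SVP, 58.7 kcal/mol at B3LYP/def2-SVP and 60.6 kcal/mol at ωB97M-V/def2-TZVP.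

What does the dispersion term alone do to this saddle point? Here you read that at B3LYP-D3(BJ)/def2-SVP, in electronic energy, the D3(BJ) dispersion term moves the barrier, counted from the minimum at the reactant end of the path, by 1.0 kcal/mol, which counts as about the same.

And the step to the other level, with its own basis set? The computed answer is that in electronic energy in the gas phase, the change from B3LYP-D3(BJ)/def2-SVP to ωB97M-V/def2-TZVP//B3LYP-D3(BJ)/def2-SVP raises the barrier, counted from the minimum at the reactant end of the path, by 2.9 kcal/mol.

Where does the product end lie against the reactant end? At the geometry's own level the calculation finds a reaction energy of 4.8 kcal/mol in electronic energy between the minima at the two ends of the path at B3LYP-D3(BJ)/def2-SVP in the gas phase. With the dispersion term left out you get a reaction energy of 5.5 kcal/mol in electronic energy between the minima at the two ends of the path at B3LYP/def2-SVP//B3LYP-D3(BJ)/def2-SVP in the gas phase. The third level in turn yields a reaction energy of 4.2 kcal/mol in electronic energy between the minima at the two ends of the path at ωB97M-V/def2-TZVP//B3LYP-D3(BJ)/def2-SVP in the gas phase.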